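`[CH2:9]=[S+:6][O-:3].C/[CH:1]=[CH:7]\c1cccnc1`

C9-C7 and O3-C1 are the bonds to make in `[CH2:9]=[S+:6][O-:3].C/[CH:1]=[CH:7]\c1cccnc1>>C[C@H:1]1[O:3][S:6][CH2:9][C@H:7]1c1cccnc1`, and no bond has to be broken outright.

The step drawn here, read from left to right, is a 1,3-dipolar cycloaddition of a sulfine (a thiocarbonyl oxide) to an alkene.

Left side, the dipole: `[CH2:9]=[S+:6][O-:3]`, a three-atom chain in which the methylene carbon C9 is double-bonded to S6 and S6 is single-bonded to O3. S6 carries the formal positive charge, O3 the formal negative one. Its partner is the alkene `C/[CH:1]=[CH:7]\c1cccnc1`, with its double bond between C1 and C7. C1 bears a methyl group and a hydrogen. C7 bears a hydrogen and a pyridine ring, joined through a ring carbon with one carbon between it and the ring nitrogen. The methyl group and the pyridine ring are drawn cis.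

Right side: one neutral molecule, `C[C@H:1]1[O:3][S:6][CH2:9][C@H:7]1c1cccnc1`, an oxathiolane whose five-membered ring runs C1, O3, S6, C9, C7 and back to C1. C9-S6 drops to a single bond, and C7-C1 drops to a single bond. S6 now has two single bonds and no formal charge. C1 and C7 are both drawn as stereocentres, C1 with its methyl group and C7 with its pyridine ring.

Each reaction energy is taken between the separate, relaxed molecules of the two sides; the geometries come from B3LYP-D3(BJ)/def2-SVP and stay the same at both levels; the comparison is of electronic energies in the gas phase. For this step the calculation gives a reaction energy of -38.6 kcal/mol at B3LYP/def2-SVP and of -46.8 kcal/mol at B3LYP-D3(BJ)/def2-SVP: a shift of -8.2 kcal/mol. Over 512 counted steps of this class, the same change of level shifts the reaction energy by -9.6 kcal/mol in the median, by -11.6 kcal/mol to -7.4 kcal/mol in eight of ten; this step, one of those counted, lies inside that span. On a further step of the class, the estimate of the reaction energy at B3LYP-D3(BJ)/def2-SVP is the value at B3LYP/def2-SVP less 9.6 kcal/mol; the margin is 2.2 kcal/mol, that span's farthest reach from its median; what the margin covers is the shift's spread among the counted steps, not the error of either level. On this step: -38.6 kcal/mol less 9.6 kcal/mol gives -48.2 kcal/mol; the value computed at B3LYP-D3(BJ)/def2-SVP is -46.8 kcal/mol, 1.4 kcal/mol away, inside the margin. Oxidised sulfur needs a larger basis than def2-SVP. On the same geometries the more reliable ωB97M-V/def2-TZVP gives this step a reaction energy of -38.6 kcal/mol.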